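`C[C:2](C)=[O+:4][O-:3].Fc1c(F)c(F)c(C[NH2:1])c(F)c1F`

The bonds to be made and broken, C2-N1, O3-H1 and N1-H1, are read from the labelled reaction `C[C:2](C)=[O+:4][O-:3].Fc1c(F)c(F)c(C[NH2:1])c(F)c1F>>C[C:2](C)([O:4][OH:3])[NH:1]Cc1c(F)c(F)c(F)c(F)c1F`. The step drawn here, read from left to right, is an addition of an N-H bond across a carbonyl oxide. The first reactant is the carbonyl oxide `C[C:2](C)=[O+:4][O-:3]`. Its carbon C2 bears two methyl groups and a double bond to O4; O4 carries a formal positive charge and a single bond to the terminal oxygen O3, which carries a formal negative charge. The second reactant is `[NH2:1]Cc1c(F)c(F)c(F)c(F)c1F`, pentafluorobenzylamine: a benzene ring with fluorine on five of its carbons and, on the sixth, a methylene group that bears the nitrogen N1. N1 has two hydrogens, and H1 is one of them. The product side holds one molecule, `C[C:2](C)([NH:1]Cc1c(F)c(F)c(F)c(F)c1F)[O:4][OH:3]`, in which both reactants are joined. C2-N1 forms, linking the nitrogen of the amine to the carbon of the carbonyl oxide. N1-H1 breaks, and H1 passes to the terminal oxygen, where O3-H1 forms. C2-O4 drops to a single bond. In the product C2 has four single bonds: to the two methyl groups, to O4 and to N1. The chain from C2 through O4 to O3 ends in H1, a hydroperoxy group. N1 now bears the methylene group, C2 and one hydrogen. The product carries no formal charge on O4 or on O3. Reaction energies are differences between the separate, relaxed molecules of the two sides; one set of geometries, optimised at B3LYP-D3(BJ)/def2-SVP, serves both levels; all energies are electronic energies in the gas phase. This step's reaction energy is -44.1 kcal/mol at B3LYP-D3(BJ)/def2-SVP and -34.2 kcal/mol at B3LYP-D3(BJ)/def2-TZVP; the shift is +9.9 kcal/mol. For this class (41 counted steps), the median shift is +8.1 kcal/mol, with eight of ten between +7.1 kcal/mol and +9.2 kcal/mol; this step is among those counted and lies over that span. Given a further step of the class, add 8.1 kcal/mol to the value at B3LYP-D3(BJ)/def2-SVP, and the result estimates that step's reaction energy at B3LYP-D3(BJ)/def2-TZVP, with a margin of 1.1 kcal/mol, as far as that span reaches from the median; the margin is on the shift between the two levels alone, not on how accurate either level is. For this step the rule yields -44.1 kcal/mol plus 8.1 kcal/mol, that is -36.0 kcal/mol, against -34.2 kcal/mol at B3LYP-D3(BJ)/def2-TZVP; the difference, 1.8 kcal/mol, is outside the margin; the rule aside, 9.9 kcal/mol separates the value at B3LYP-D3(BJ)/def2-SVP from the value at B3LYP-D3(BJ)/def2-TZVP. With the geometries unchanged, a better level, ωB97M-V/def2-TZVP, gives this step a reaction energy of -42.5 kcal/mol.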